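I begin with the two molecules as drawn. In `N[CH:3]=[O:2]` C3 carries an amino group, a hydrogen and the double bond to O2. In `C[CH:1]([OH:4])[CH:7](C)N` C1 carries a methyl group and the hydroxyl group made of O4 and H4. Its neighbour C7 carries a methyl group and an amino group. The whole step is `N[CH:3]=[O:2].C[CH:1]([OH:4])[CH:7](C)N>>C[CH:1]=[O:4].C[CH:7](N)[CH:3](N)[OH:2]`.

Now I read off the bonds. C3-C7 forms. O2-H4 forms. C7-C1 breaks. H4-O4 breaks. C1-O4 rises to a double bond. C3-O2 drops to a single bond. That makes two bonds forming and two breaking, all in one step. At the saddle point the reacting atoms C3, O2, H4, O4, C1 and C7 form a ring of six atoms.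

Where does the geometry come from? The saddle point and the minima on both sides were optimised at B3LYP-D3(BJ)/def2-SVP. Every other level is a single point on those geometries. Three questions are open. How high is the barrier at each level? How large is the reaction energy at each level? How far does each barrier lie from the one at the geometry's own level? I take them in that order.

The level is B3LYP-D3(BJ)/def2-SVP in the gas phase and the energies are given in electronic energy, unless something else is named; a barrier is counted from the separated molecules. I start from the geometry's own level, where the calculation gives a barrier of 69.2 kcal/mol in electronic energy above the separated molecules at B3LYP-D3(BJ)/def2-SVP in the gas phase. Keeping the basis set, I get a barrier of 74.8 kcal/mol in electronic energy above the separated molecules at B3LYP/def2-SVP//B3LYP-D3(BJ)/def2-SVP in the gas phase. Two levels with the other basis set remain. The first of them yields a barrier of 80.7 kcal/mol in electronic energy above the separated molecules at M06-2X/def2-TZVP//B3LYP-D3(BJ)/def2-SVP in the gas phase. The remaining one yields a barrier of 81.6 kcal/mol in electronic energy above the separated molecules at ωB97M-V/def2-TZVP//B3LYP-D3(BJ)/def2-SVP in the gas phase.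

Now the reaction energies, level by level in that same sequence. The geometry's own level gives a reaction energy of 15.3 kcal/mol in electronic energy between the separate, relaxed molecules of the two sides at B3LYP-D3(BJ)/def2-SVP in the gas phase. Beside it stands a reaction energy of 15.3 kcal/mol in electronic energy between the separate, relaxed molecules of the two sides at B3LYP/def2-SVP//B3LYP-D3(BJ)/def2-SVP in the gas phase. Then I note a reaction energy of 14.3 kcal/mol in electronic energy between the separate, relaxed molecules of the two sides at M06-2X/def2-TZVP//B3LYP-D3(BJ)/def2-SVP in the gas phase. The list closes with a reaction energy of 14.3 kcal/mol in electronic energy between the separate, relaxed molecules of the two sides at ωB97M-V/def2-TZVP//B3LYP-D3(BJ)/def2-SVP in the gas phase.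

That leaves the third question, and I measure each barrier against the geometry's own level. I begin with the level that keeps the basis set: going from B3LYP-D3(BJ)/def2-SVP to B3LYP/def2-SVP//B3LYP-D3(BJ)/def2-SVP, in electronic energy in the gas phase, raises the barrier, counted from the separated molecules, by 5.6 kcal/mol. Then I turn to the other basis set, where going from B3LYP-D3(BJ)/def2-SVP to M06-2X/def2-TZVP//B3LYP-D3(BJ)/def2-SVP, in electronic energy in the gas phase, raises the barrier, counted from the separated molecules, by 11.5 kcal/mol. For the remaining level, going from B3LYP-D3(BJ)/def2-SVP to ωB97M-V/def2-TZVP//B3LYP-D3(BJ)/def2-SVP, in electronic energy in the gas phase, raises the barrier, counted from the separated molecules, by 12.4 kcal/mol.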